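Bonds to make and break in `[BH3-:3][NH3+:7].COC(C)(C)[CH:9]=[O:5]>>[BH2:3][NH2:7].COC(C)(C)[CH2:9][OH:5]`: H7-N7 breaks and H7-O5 forms, which carries H7 from N7 to O5; B3-H3 breaks and H3-C9 forms, which carries H3 from B3 to C9. The hydrogen source is ammonia borane, with B3 and N7 joined to each other. B3 has a formal minus charge and bears H3 and two other hydrogens, while N7 has a formal plus charge and bears H7 and two other hydrogens. The partner is an aldehyde. C9 is its formyl carbon, double-bonded to O5 and bearing one hydrogen of its own. Next to C9 stands a saturated carbon that carries two methyl groups and a methoxy group, and no hydrogen. On the product side, C9-O5 drops to a single bond, C9 now bears two hydrogens, and O5 bears the former H7, which makes a primary alcohol. The other product is aminoborane, with B3 and N7 each bearing two hydrogens and no formal charge.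

We have computed 41 reactions of this reaction's class ourselves and counted them into a card (the numbers of one class's reactions, counted together); as drawn, each of them is a transfer of two hydrogens from an amine borane to a carbonyl group; without exception they pair ammonia borane with an aldehyde whose formyl group stands on a saturated carbon, or a ketone, or an amine borane with formaldehyde, an aldehyde whose formyl group stands on a saturated carbon, or a ketone; their size: 8 to 11 non-hydrogen atoms in all. The level is ωB97M-V/def2-TZVP//B3LYP-D3(BJ)/def2-SVP in the gas phase, the energies are electronic, and a barrier counts from the separated molecules. The card's barriers: median 3.4 kcal/mol; eight in ten from 1.3 kcal/mol to 7.8 kcal/mol. For a member left out, the estimate by the others' median lies 2.3 kcal/mol from its calculated barrier on the mean; it comes within two kcal/mol for 46% of the members. The card's estimate for this reaction, made without it, comes to 3.6 kcal/mol. This reaction's own calculation finds a barrier of 3.3 kcal/mol. Held against the range that eight in ten of the card's barriers fill, this barrier lies inside it. At 0.3 kcal/mol too high, the estimate's miss is smaller than the card's mean error of 2.3 kcal/mol. At the saddle point, H7-O5: between 1.31 Å and 1.44 Å in eight of ten of the card's reactions, 1.38 Å by the card's estimate, 1.40 Å in the calculation; H3-C9: between 1.37 Å and 1.42 Å in eight of ten of the card's reactions, 1.40 Å by the card's estimate, 1.42 Å in the calculation; H7-N7: between 1.11 Å and 1.18 Å in eight of ten of the card's reactions, 1.14 Å by the card's estimate, 1.13 Å in the calculation; B3-H3: between 1.35 Å and 1.38 Å in eight of ten of the card's reactions, 1.36 Å by the card's estimate, 1.35 Å in the calculation.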